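Bonds to make and unmake in `C[N+:5](=[CH2:9])[N-:4]C(=O)C(F)(F)F.CC(C)[C:1]#[CH:3]>>CC(C)[C:1]1=[CH:3][N:4](C(=O)C(F)(F)F)[N:5](C)[CH2:9]1`: C9-C1 and N4-C3 form, C9-N5 drops to a single bond, and C1-C3 goes from triple to double. The step drawn here, read from left to right, is a 1,3-dipolar cycloaddition of an azomethine imine to an alkyne. The azomethine imine is `[CH2:9]=[N+:5](C)[N-:4]C(=O)C(F)(F)F`, a chain of three heavy atoms. C9 at one end is a methylene carbon, double-bonded to N5. N5 in the middle carries the formal plus charge and a methyl group. N4 at the other end carries the formal minus charge and a trifluoroacetyl group, attached through its carbonyl carbon. The alkyne is `[CH:3]#[C:1]C(C)C`, a terminal one: C3 bears a hydrogen and C1 bears an isopropyl group. The labels fix which end meets which: the methylene end C9 joins the isopropyl-bearing C1, and the acylated N4 joins the hydrogen-bearing C3. The other pairing, C9 with C3 and N4 with C1, is absent from this drawing. The product `CC(C)[C:1]1=[CH:3][N:4](C(=O)C(F)(F)F)[N:5](C)[CH2:9]1` is a five-membered ring of C1, C3, N4, N5 and C9, with both formal charges gone. N5 now has three single bonds, to N4, C9 and its methyl group. C9 is a ring methylene between N5 and C1, C1 carries the isopropyl group on the ring double bond, and C3 at the other end of that double bond carries N4 and its hydrogen. Counted from the separated molecules: electronic energies, gas phase, geometries from B3LYP-D3(BJ)/def2-SVP throughout. Between B3LYP-D3(BJ)/def2-SVP and ωB97M-V/def2-TZVP this step's barrier moves by +5.9 kcal/mol: from 7.2 kcal/mol to 13.1 kcal/mol. Of its class 392 steps are computed alike: for them that move has a median of +5.2 kcal/mol, and eight of ten lie between +4.0 kcal/mol and +6.7 kcal/mol: this step lies inside that span. The barrier at ωB97M-V/def2-TZVP of a next step computed alike is estimated by its barrier at B3LYP-D3(BJ)/def2-SVP with the class's median added, give or take 1.5 kcal/mol: it held in eight of ten or more of these steps. With nothing added this step's barriers at B3LYP-D3(BJ)/def2-SVP and at ωB97M-V/def2-TZVP lie 5.9 kcal/mol apart; once the median is added the distance is 0.7 kcal/mol (the sum: 12.4 kcal/mol): within the allowance. The 392 steps counted include this step.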